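Notes to self on this step, starting from the drawings.

Step as drawn: `N#CC1=CC(=O)[CH:8]=[CH:6]C1=O.FC(F)(F)[C:4](=[O:1])[O:10][OH:9]>>N#CC1=CC(=O)[C@H:8]2[C@@H:6](C1=O)[O:9]2.FC(F)(F)[C:4]([OH:1])=[O:10]`.

The step drawn here, read from left to right, is an epoxidation of an alkene by a peracid (the Prilezhaev reaction).

The molecule on the left is a para-benzoquinone carrying a cyano group: a six-membered ring with two carbonyl groups opposite each other and two ring double bonds. C8-C6 is the ring double bond with no cyano group on it. C8 and C6 each bear one hydrogen, and each is bonded to a ring carbonyl carbon. The carbonyl carbon on C6 is also bonded to the ring carbon that bears the cyano group, while the carbonyl carbon on C8 is bonded to a ring carbon that bears a hydrogen.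

The partner is trifluoroperacetic acid. C4 bears the trifluoromethyl group, the carbonyl oxygen O1 and the single-bonded O10. O10 is joined to O9, and O9 carries H9.

O9 is the oxygen that goes over to the quinone: C8-O9 and C6-O9 form, and O9-O10 breaks. O9-H9 breaks as well, and H9-O1 forms, so the former H9 sits on O1 in the acid that comes out. C8-C6 drops to a single bond. C4-O1 drops to a single bond, and O10-C4 rises to a double bond.

New in the quinone product is a three-membered ring of C8, C6 and O9, fused to the six-membered ring, with C8 and C6 each bearing O9 and keeping a hydrogen. The other product is trifluoroacetic acid, with O10 as its carbonyl oxygen.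

Geometries from B3LYP-D3(BJ)/def2-SVP; on them electronic energies in the gas phase, barriers from the separated molecules.

From M06-2X/def2-TZVP to ωB97M-V/def2-TZVP this step's barrier goes from 31.7 kcal/mol to 26.8 kcal/mol: by -4.9 kcal/mol.

Among the 176 steps of its class computed alike the median move is -3.9 kcal/mol; between -4.4 kcal/mol and -3.1 kcal/mol lie eight of ten: this step lies under the lower end of that span.

For a next step of this class computed alike: add the class's median to the barrier at M06-2X/def2-TZVP and allow for 0.8 kcal/mol: in eight of ten or more of these steps the sum lay that near the barrier at ωB97M-V/def2-TZVP.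

On this step itself 31.7 kcal/mol with the median added gives 27.8 kcal/mol, 1.0 kcal/mol from the 26.8 kcal/mol at ωB97M-V/def2-TZVP: outside that allowance; without the median added the miss is 4.9 kcal/mol; this step is itself among the 176 steps counted.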